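Two bonds have to be made in `C[C:2]([CH:4]=[CH2:8])=[CH2:7].Fc1c(F)c(F)c(C[CH:5]=[O:9])c(F)c1F>>C[C:2]1=[CH:4][CH2:8][O:9][C@@H:5](Cc2c(F)c(F)c(F)c(F)c2F)[CH2:7]1`: C7-C5 and C8-O9. C5-O9 drops to a single bond. C7-C2 and C4-C8 drop to single bonds, and C2-C4 rises to a double bond. The product holds a six-membered ring of C2, C4, C8, O9, C5 and C7, with the methyl group on C2 and the pentafluorobenzyl group on C5. At the saddle point the reacting atoms form a ring of six atoms, and the transition state is exo. The step drawn here, read from left to right, is a hetero-Diels-Alder reaction of a diene with a heterodienophile.

What has to be known next is how high the climb is. One saddle point can carry several correct numbers, which calls for some questions. Counted from where? At which level? In which medium?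

Here the level is ωB97M-V/def2-TZVP//B3LYP-D3(BJ)/def2-SVP in the gas phase, energies are told in electronic energy and a barrier is measured from the separated molecules, save where something else is named. For this step the calculation gives a barrier of 25.8 kcal/mol in electronic energy above the separated molecules at ωB97M-V/def2-TZVP//B3LYP-D3(BJ)/def2-SVP in the gas phase.

Is the separated pair the only place to start from? The two partners also form a complex, a minimum at the reactant end of the path. The same saddle point carries a barrier of 30.0 kcal/mol in electronic energy above the complex of the two partners at ωB97M-V/def2-TZVP//B3LYP-D3(BJ)/def2-SVP in the gas phase.

How far apart do the two zeros lie on the level of the geometries? Counted from the complex of the two partners the barrier in electronic energy at B3LYP-D3(BJ)/def2-SVP in the gas phase is 6.4 kcal/mol higher than counted from the separated molecules. The depth of the complex is no sharp number here: in a double-zeta basis close partners borrow each other's basis functions, and that lowers both the complex and the transition state by a few kcal/mol against the separated molecules.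

Now keep the structures and change only the method for the energy. What becomes of the number? Level after level on the same structures (the saddle point and the minima on both sides, from B3LYP-D3(BJ)/def2-SVP), the barrier in electronic energy above the separated molecules in the gas phase reads 20.2 kcal/mol at B3LYP-D3(BJ)/def2-SVP, 26.4 kcal/mol at B3LYP/6-31G(d), 23.0 kcal/mol at M06-2X/6-31G(d) and 25.8 kcal/mol at ωB97M-V/def2-TZVP.

Each of two of these levels can be set against the level of the geometries. For the first, in electronic energy in the gas phase, the change from B3LYP-D3(BJ)/def2-SVP to B3LYP/6-31G(d)//B3LYP-D3(BJ)/def2-SVP raises the barrier, counted from the separated molecules, by 6.2 kcal/mol. For the second, in electronic energy in the gas phase, the change from B3LYP-D3(BJ)/def2-SVP to M06-2X/6-31G(d)//B3LYP-D3(BJ)/def2-SVP raises the barrier, counted from the separated molecules, by 2.8 kcal/mol.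

One question remains on the barrier: does a surrounding continuum move it? The calculation holds four such cases, two media with two models each. At B3LYP-D3(BJ)/def2-SVP, in electronic energy, a conductor-like polarizable continuum model of acetonitrile in place of the gas phase moves the barrier, counted from the separated molecules, by 0.9 kcal/mol: the two values count as about the same. With the other model of that medium, at B3LYP-D3(BJ)/def2-SVP, in electronic energy, the SMD (solvation model based on density) continuum model of acetonitrile in place of the gas phase moves the barrier, counted from the separated molecules, by 0.8 kcal/mol: the two values count as about the same. The second medium comes next: at B3LYP-D3(BJ)/def2-SVP, in electronic energy, a conductor-like polarizable continuum model of toluene in place of the gas phase moves the barrier, counted from the separated molecules, by 0.5 kcal/mol: the two values count as about the same. Its other model completes the four: at B3LYP-D3(BJ)/def2-SVP, in electronic energy, the SMD (solvation model based on density) continuum model of toluene in place of the gas phase moves the barrier, counted from the separated molecules, by 0.4 kcal/mol: the two values count as about the same.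

Where, then, does the step lead? The path shows a -22.6 kcal/mol reaction energy in electronic energy between the minima at the two ends of the path at B3LYP-D3(BJ)/def2-SVP in the gas phase. The step has a -24.0 kcal/mol reaction energy in electronic energy between the minima at the two ends of the path at ωB97M-V/def2-TZVP//B3LYP-D3(BJ)/def2-SVP in the gas phase.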